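`C/[N:4]=[N+:6](\C)[N-:8]c1ccc(F)cc1.C[C:1]#[CH:7]`

The bonds we have to make are N4-C1 and N8-C7, and the whole change goes on the board as `C/[N:4]=[N+:6](\C)[N-:8]c1ccc(F)cc1.C[C:1]#[CH:7]>>C[N:4]1[N:6](C)[N:8](c2ccc(F)cc2)[CH:7]=[C:1]1C`. Let us read the left side slowly. N4 carries a methyl group and is double-bonded to N6. N6 carries another methyl group and the formal positive charge. N8 carries the formal negative charge and a fluorophenyl ring, with the fluorine para to N8. In the alkyne, C1 bears a methyl group and C7 bears a hydrogen. Now the right side. N4 is joined to C1 and N8 is joined to C7, so the carbon with the methyl group ends up on the nitrogen with the methyl group, and the carbon with the hydrogen ends up on the nitrogen with the ring. The new ring has five atoms: N4, N6, N8, C7 and C1. Its only double bond is C1-C7, and the formal charges are gone. Two bonds form, then, and N4-N6 drops to a single bond. N6-N8 is drawn single on both sides.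

The step drawn here, read from left to right, is a 1,3-dipolar cycloaddition of an azimine to an alkyne.

Two conventions go on the board next. Barriers are counted from the complex of the two partners; unless something else is named they are given in electronic energy, in the gas phase, at B3LYP-D3(BJ)/def2-SVP. Bond orders are Wiberg bond orders in the IAO basis and charges are IAO charges.

We start by looking at N4-C1 and N8-C7 on the way up. On the computed path, at 24% of the stretch of the path in which the bonds change the electronic energy at B3LYP-D3(BJ)/def2-SVP in the gas phase is 19.7 kcal/mol above the complex of the two partners, with N4-C1 at 2.30 Å (bond order 0.18), N8-C7 at 2.34 Å (0.16). Where does the transition state lie? The transition state comes at 41% of the stretch of the path in which the bonds change. Judged by how far the bond changes have come, the transition state is early. And how high does it stand? The calculation gives a 23.0 kcal/mol barrier in electronic energy above the complex of the two partners at B3LYP-D3(BJ)/def2-SVP in the gas phase. Beside it stands a 24.7 kcal/mol barrier in electronic energy above the complex of the two partners at ωB97M-V/def2-TZVP//B3LYP-D3(BJ)/def2-SVP in the gas phase.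

Now the order of events. Do N4-C1 and N8-C7 change together, or one after the other? Along the path N8-C7 and N4-C1 change together. And at the transition state itself, which of the two new bonds has come further? N4-C1 and N8-C7 are about equally far along at the transition state. The path runs in one stage.

Past the saddle point, we turn back to N4-C1 and N8-C7 on the way down. Along the same path, at 99% of the stretch of the path in which the bonds change the electronic energy at B3LYP-D3(BJ)/def2-SVP in the gas phase is 29.9 kcal/mol below the complex of the two partners, with N4-C1 at 1.46 Å (bond order 1.05), N8-C7 at 1.52 Å (0.95). At 99% of that stretch the path is not yet at its end: the energy there lies 10.2 kcal/mol above the minimum at the product end of the path. The step has a reaction energy in electronic energy between the minima at the two ends of the path at B3LYP-D3(BJ)/def2-SVP in the gas phase that comes to -40.1 kcal/mol.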